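Which groups sit on the reacting atoms? Read them off the drawing with me: `C[N-:1][N+:6]#[C:2]C(F)(F)F.CN(C)[C:5]#[N:7]>>CN(C)[c:5]1[n:1](C)[n:6][c:2](C(F)(F)F)[n:7]1`. The step drawn here, read from left to right, is a 1,3-dipolar cycloaddition of a nitrile imine to a cyano group. Take the nitrile imine on the left, `C[N-:1][N+:6]#[C:2]C(F)(F)F`. At one end, N1 carries a methyl group and the formal negative charge. N6 carries the formal positive charge and is joined to C2 by a triple bond, and C2 bears a trifluoromethyl group. Now the partner, `CN(C)[C:5]#[N:7]`. Here C5 bears a dimethylamino group and is joined to N7 by a triple bond. What stands on the right? One molecule, `CN(C)[c:5]1[n:7][c:2](C(F)(F)F)[n:6][n:1]1C`, a triazole, whose ring of five atoms runs C5, N1, N6, C2, N7 and carries no formal charge. Which bonds are new? You count two: C2-N7 forms between the carbon with the trifluoromethyl group and the cyano nitrogen, and N1-C5 forms between the methyl-bearing nitrogen and the carbon with the dimethylamino group. And which bonds are gone? As drawn, none breaks outright. Write the ring with localised bonds, and C2-N6 drops to a double bond, as does N7-C5. Throughout this class two molecules become one; energies, geometries and harmonic frequencies alike come from B3LYP-D3(BJ)/def2-SVP, gas phase; each reaction energy is the difference between the separate, relaxed molecules of the two sides: what the product side has, less what the reactant side has; free energies are for ideal gases at 298.15 K, each species at 1 atm. In electronic energy the reaction energy is -89.5 kcal/mol, in free energy -69.4 kcal/mol: this step's correction comes to +20.1 kcal/mol. The entropy term alone comes to +16.4 kcal/mol: the product is one molecule where two moved and turned freely, and that motion is now vibration; the rest of the correction, +3.7 kcal/mol, is zero-point energy and thermal enthalpy. Leaving the class aside and counting all 22,021 computed steps in which two molecules become one, none larger than 28 non-hydrogen atoms, the median correction is +18.1 kcal/mol, four in five from +16.1 kcal/mol to +19.7 kcal/mol; a step of an unknown class can go by this: add 18.1 kcal/mol to its electronic reaction energy, give or take 2.0 kcal/mol. That margin comes from the classes counted, most of them cycloadditions, and does not hold for every class: many steps that join two molecules add only about 15 kcal/mol. Narrowed to this class (63 counted steps) the median correction is +19.5 kcal/mol and four in five fall between +18.5 kcal/mol and +20.3 kcal/mol; the step told here stands inside that range. On a further step of the class the estimate of the reaction energy in free energy is its electronic reaction energy plus 19.5 kcal/mol, give or take 1.0 kcal/mol (how far that range reaches from its median); the two margins come from how far the corrections scatter; the error of the level itself is in neither. This step by the coarser rule: -71.4 kcal/mol, against -69.4 kcal/mol from the calculation, a gap of 2.0 kcal/mol, inside that rule's margin of 2.0 kcal/mol. The class's rule yields -89.5 kcal/mol plus 19.5 kcal/mol, that is -70.0 kcal/mol, and leaves 0.6 kcal/mol to the computed -69.4 kcal/mol: inside the class's margin of 1.0 kcal/mol; on this step the class's rule is the closer of the two.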